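On the diazo partner, `CC(=O)[C:7](C)=[N+:4]=[N-:1]`, C7 carries a methyl group and an acetyl group, and the chain goes on through N4 to N1. That partner stays the same all through. The alkyne partners are `[CH:5]#[C:9]C1OCCO1`, `[CH:5]#[C:9]c1ccncc1`, `[CH:5]#[C:9]CC(=O)OC` and `[CH:5]#[C:9]C(F)F`. Each has one hydrogen on C5, and the group that changes sits on C9. Written out for the 1,3-dioxolan-2-yl alkyne, the reaction is `CC(=O)[C:7](C)=[N+:4]=[N-:1].C1COC([C:9]#[CH:5])O1>>CC(=O)[C@:7]1(C)[N:4]=[N:1][C:9](C2OCCO2)=[CH:5]1`. Two bonds form, C7-C5 and N1-C9, and the reacting atoms make a ring of five atoms. As drawn, C7-N4 drops to a single bond, and C5-C9 goes from a triple bond to the double bond of the new ring. So the diazo carbon ends up as a ring carbon holding both its methyl and its acetyl group.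

What changes from member to member stands right next to a reacting atom. All four groups join C9 through a carbon. In the 1,3-dioxolan-2-yl and difluoromethyl groups that carbon also has one hydrogen and two other atoms on it: two ring oxygens in the one, two fluorines in the other. In the 4-pyridyl group it is a ring carbon, and the ring nitrogen stands across the ring from it. In the (methoxycarbonyl)methyl group it is a methylene, and the ester sits on that methylene, one atom away from C9.

The forecaster reasoned from the drawings alone that the barrier would depend on how well the group on C9 takes up electron density. It reasoned that the 4-pyridyl group would lower the alkyne's acceptor orbital and spread the charge building at C9, and that this member should have the lowest barrier. The forecaster expected the difluoromethyl group to come second, because it should pull strongly through its bonds but could not spread charge by conjugation. The 1,3-dioxolan-2-yl group should come third, on the moderate inductive pull of its two oxygens. The forecaster thought that the methylene of the (methoxycarbonyl)methyl group would leave C9 with an alkyl group and only a faint pull from the ester; it reasoned that this alkyne would be the least activated and would have the highest barrier.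

How high are the barriers? For the numbers, here the level is ωB97M-V/def2-TZVP//B3LYP-D3(BJ)/def2-SVP in the gas phase, energies are told in electronic energy and a barrier is measured from the complex of the two partners, save where something else is named. The blind forecast that the barriers would rise in the order the 4-pyridyl member, the difluoromethyl member, the 1,3-dioxolan-2-yl member and the (methoxycarbonyl)methyl member does not hold: in rising order of the barrier in electronic energy above the complex of the two partners at ωB97M-V/def2-TZVP//B3LYP-D3(BJ)/def2-SVP in the gas phase: the difluoromethyl member, 17.7 kcal/mol; the 1,3-dioxolan-2-yl member, 20.3 kcal/mol, and the (methoxycarbonyl)methyl member, 21.1 kcal/mol, and the 4-pyridyl member, 21.2 kcal/mol, about the same. Across the four, the calculation spans a range of 3.5 kcal/mol between the lowest and the highest value of the barrier in electronic energy above the complex of the two partners at ωB97M-V/def2-TZVP//B3LYP-D3(BJ)/def2-SVP in the gas phase in the series.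

Now the reaction energies, member by member. The ring closure comes with a reaction energy for the difluoromethyl member of -48.3 kcal/mol in electronic energy between the minima at the two ends of the path at ωB97M-V/def2-TZVP//B3LYP-D3(BJ)/def2-SVP in the gas phase. Beside it stands a reaction energy for the 1,3-dioxolan-2-yl member of -46.5 kcal/mol in electronic energy between the minima at the two ends of the path at ωB97M-V/def2-TZVP//B3LYP-D3(BJ)/def2-SVP in the gas phase. The calculation then has a reaction energy for the (methoxycarbonyl)methyl member of -45.6 kcal/mol in electronic energy between the minima at the two ends of the path at ωB97M-V/def2-TZVP//B3LYP-D3(BJ)/def2-SVP in the gas phase. And there is a reaction energy for the 4-pyridyl member of -45.0 kcal/mol in electronic energy between the minima at the two ends of the path at ωB97M-V/def2-TZVP//B3LYP-D3(BJ)/def2-SVP in the gas phase.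

Now the new bonds at the transition state, one length at a time. In rising order of the length of C7-C5 at the transition state: the 4-pyridyl member, 2.12 Å; the difluoromethyl member, 2.19 Å, and the (methoxycarbonyl)methyl member, 2.20 Å, and the 1,3-dioxolan-2-yl member, 2.20 Å, about the same. In rising order of the length of N1-C9 at the transition state: the 1,3-dioxolan-2-yl member, 2.25 Å, and the (methoxycarbonyl)methyl member, 2.26 Å, and the difluoromethyl member, 2.28 Å, about the same; the 4-pyridyl member, 2.39 Å.

The bond orders are of Wiberg's kind, in the IAO basis, at B3LYP-D3(BJ)/def2-SVP. The transition state is early in all four members. Bond by bond, C7-C5 has made 35% of its change in bond order at the transition state of the 4-pyridyl member, and N1-C9 has made 21% of its change in bond order. Look next at the difluoromethyl alkyne. C7-C5 has made 31% of its change in bond order at the transition state of the difluoromethyl member, and N1-C9 has made 23% of its change in bond order. The 1,3-dioxolan-2-yl and (methoxycarbonyl)methyl alkynes remain. C7-C5 has made 31% of its change in bond order at the transition state of the 1,3-dioxolan-2-yl member, and N1-C9 has made 25% of its change in bond order. C7-C5 has made 31% of its change in bond order at the transition state of the (methoxycarbonyl)methyl member, and N1-C9 has made 25% of its change in bond order.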